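Which ring of atoms carries the change in `CC(N)([CH:5]=[O:8])[CH3:9]>>CC1(N)[CH:5]([OH:8])[CH2:9]1`? At the saddle point, the reacting atoms C5, O8, H9 and C9 form a ring of four atoms.

The bonds that change in this step: a carbon-carbon bond forms, a hydrogen-oxygen bond forms, a carbon-hydrogen bond breaks and a carbon-oxygen double bond becomes a single bond; the members of its class, steps that start from one molecule, drawn from two public data sets and recomputed here, share this pattern. Membership goes by the changing bonds and by which of them share an atom, not by what else the molecule bears; the largest member has 10 non-hydrogen atoms.

What is the starting molecule? It is an amino aldehyde: one central carbon bears an amino group, two methyl groups and the aldehyde group. The aldehyde carbon is C5, which carries one hydrogen and is double-bonded to O8. C9 is the carbon of one of the two methyl groups, and H9 is one of its three hydrogens.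

Which bonds change between these atoms? O8 bears no hydrogen in the reactant. C9-H9 breaks and O8-H9 forms. In the same step, C9-C5 forms and C5-O8 drops to a single bond.

What is new in the product? It has a three-membered carbon ring, made up of C5, C9 and the central carbon. C5 now bears a hydroxyl group, with O8 joined to H9, beside its own hydrogen, and C9 is a ring methylene with two hydrogens.

B3LYP-D3(BJ)/def2-SVP for energies, geometries and harmonic frequencies alike, an ideal gas at 298.15 K and 1 atm; in this class one molecule passes through the saddle point, and barriers count from the minimum at the reactant end of the path. Zero-point energy, thermal enthalpy and entropy all change on the way up; the first two changes, and minus the temperature times the third, make the electronic barrier a free energy of activation. A correction of -2.6 kcal/mol leads from this step's barrier of 89.5 kcal/mol in electronic energy to 86.9 kcal/mol in free energy. -2.3 kcal/mol is the median correction over 96 of the class's steps, and -3.3 kcal/mol to -1.1 kcal/mol holds four in five of them; the step told here lies inside that range. With only the electronic barrier of a further step in hand: take off 2.3 kcal/mol, keep 1.2 kcal/mol as margin; at least four of five counted steps lay inside. What the median correction gives here, 87.2 kcal/mol, misses the computed 86.9 kcal/mol by 0.3 kcal/mol: inside the margin.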